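Where between its two ends does this step have its transition state, and what does getting there cost? Nothing can be judged until the structures are on the table: `Fc1cc[c:5](=[O:7])[nH:2]n1.[OH2:3]>>Fc1cc[c:5]([OH:7])[n:2]n1.[OH2:3]`.

As drawn, from left to right, this step is a tautomerisation by a 1,3-proton shift over one relay molecule. Partner A is `[O:7]=[c:5]1ccc(F)n[nH:2]1`, which bears N2, C5, H2 and O7, and partner B is `[OH2:3]`, which bears H3 and O3.

What can be read from the drawing alone? Partner A is a six-membered ring with two adjacent nitrogens and a fluorine on a ring carbon. N2 bears H2, and its neighbour C5 carries O7 as a carbonyl oxygen. Partner B is one water molecule, bearing H3 on O3. On the right, O7 carries the former H3, N2 has lost H2, and the former H2 sits on O3. H2-O3 and O7-H3 form; H2-N2 and O3-H3 break. C5-O7 drops to a single bond as drawn.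

The drawing settles which bonds change, and that is all it settles. Does the water take H2 while it gives up H3, or does one hydrogen move on its own? How far has each bond come at the saddle point? Which partner gives electrons? What does each partner pay to be bent into shape?

The first thing to establish is that a saddle point exists at all. The optimised structure has a single imaginary frequency of 1304i cm-1. Its geometry comes next: the calculation finds H2-O3 at 1.14 Å and O7-H3 at 1.32 Å and H2-N2 at 1.39 Å and O3-H3 at 1.14 Å at the transition state. The starting molecules have H2-N2 measuring 1.03 Å at the reactant end of the path and O3-H3 measuring 0.98 Å. The finished molecules have H2-O3 measuring 0.98 Å at the product end of the path and O7-H3 measuring 1.00 Å.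

Distances give no percentage of progress, and that calls for a second measure: by bond order is meant the Wiberg bond order in the IAO basis, by charge the IAO charge, at B3LYP-D3(BJ)/ma-def2-SVP (with p functions on hydrogen). H2-N2 has made 61% of its change in bond order at the transition state, and H2-O3 has made 61% of its change in bond order. For the other hydrogen, O7-H3 has made 42% of its change in bond order, and O3-H3 has made 41% of its change in bond order. The four forming and breaking bonds have made 51% of their change in bond order on average, and this is a central transition state.

Is there a pause somewhere on the way? The path has a single stage, and along the path O7-H3 and O3-H3 change together.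

Which way does charge go? Partner B has given up 0.10 e of charge at the transition state, and partner A has taken up 0.10 e of charge at the transition state. And the frontier orbitals? The gap from the HOMO of partner B to the LUMO of partner A at B3LYP-D3(BJ)/ma-def2-SVP (with p functions on hydrogen), 6.5 eV, is smaller than the gap from the HOMO of partner A to the LUMO of partner B at B3LYP-D3(BJ)/ma-def2-SVP (with p functions on hydrogen), 8.4 eV.

Energies come next. Unless something else is named, barriers are counted from the separated molecules and given in enthalpy, in a conductor-like polarizable continuum model of water, at PBE0-D3(BJ)/def2-TZVP//B3LYP-D3(BJ)/ma-def2-SVP (with p functions on hydrogen); the geometries were optimised in that medium too. What does the bending cost each partner? The electronic distortion energy of partner B at B3LYP-D3(BJ)/ma-def2-SVP (with p functions on hydrogen) in a conductor-like polarizable continuum model of water, 13.3 kcal/mol, is smaller than that of partner A, 40.7 kcal/mol. What comes back once the bent partners meet? Here the calculation gives an electronic interaction energy of -42.2 kcal/mol between the two distorted partners at the transition state at B3LYP-D3(BJ)/ma-def2-SVP (with p functions on hydrogen) in a conductor-like polarizable continuum model of water.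

How high is the step, then? The climb comes out as a 6.6 kcal/mol barrier in enthalpy above the separated molecules at PBE0-D3(BJ)/def2-TZVP//B3LYP-D3(BJ)/ma-def2-SVP (with p functions on hydrogen) in a conductor-like polarizable continuum model of water. And where does it end? The step closes with a reaction energy that comes to 6.6 kcal/mol in enthalpy between the separate, relaxed molecules of the two sides at PBE0-D3(BJ)/def2-TZVP//B3LYP-D3(BJ)/ma-def2-SVP (with p functions on hydrogen) in a conductor-like polarizable continuum model of water.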